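`CC(=O)OC[C:2]1=[C:1](C(F)(F)F)[CH2:9][N:4]=[N:6][CH2:8]1`

Take C9-N4 and C8-N6, the two bonds that have to break in this step, and find them in the reaction as drawn: `CC(=O)OC[C:2]1=[C:1](C(F)(F)F)[CH2:9][N:4]=[N:6][CH2:8]1>>CC(=O)OC[C:2]([C:1](C(F)(F)F)=[CH2:9])=[CH2:8].[N:4]#[N:6]`. As drawn, from left to right, this step is a retro-Diels-Alder loss of dinitrogen from a 3,6-dihydropyridazine to a diene.

What is the reactant? It is a six-membered ring of four carbons and two nitrogens, and you walk it in the order C2, C1, C9, N4, N6, C8 and back to C2. Where are its double bonds? One joins C1 to C2, and the other joins N4 to N6. What sits on these atoms? C1 bears the trifluoromethyl group and C2 bears an acetoxymethyl group. C9 and C8 are methylene carbons, each with two hydrogens, and each is bonded to one ring nitrogen. The two nitrogens carry no hydrogen and no formal charge.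

Does any new bond join atoms that were apart? No: the ring opens at the two bonds you began with, and one molecule becomes two. What happens to the bonds in between? C9-C1 rises to a double bond, C2-C8 rises to a double bond, and C1-C2 drops to a single bond. N6-N4, double in the ring, is a triple bond in dinitrogen. What is new in the organic product? It is an open-chain diene, and C9 and C8 are now its two methylene ends.

In this class one molecule passes through the saddle point; its barriers here are measured from the reactant at its lowest located minimum, at B3LYP-D3(BJ)/def2-SVP, gas phase, on that level's own geometries and harmonic frequencies. The energy that vibrations keep at absolute zero, the zero-point energy, differs between starting point and saddle point: that difference is added to the electronic barrier. With zero-point energy the barrier of this step reads 8.2 kcal/mol, in electronic energy 10.2 kcal/mol: they differ by the correction, -2.0 kcal/mol. Over 337 counted steps of the class: a median correction of -1.8 kcal/mol, -2.0 kcal/mol to -1.6 kcal/mol for four in five; this step's correction lies at the lower end of that range. With 1.8 kcal/mol taken off, the electronic barrier met the barrier with zero-point energy within 0.2 kcal/mol in at least four of five counted steps; the same serves for a further step of the class. Tried on this step: 10.2 kcal/mol with 1.8 kcal/mol taken off comes to 8.4 kcal/mol; the calculation gives 8.2 kcal/mol: 0.2 kcal/mol off, inside the margin.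

How often such an estimate holds was counted on some computed cases of the class; for further cases it may hold less often.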